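Here is what you have on the board today: `CC1(C)COC2(C[C@H]3C[C@H]([OH:1])C[C@H]3C2)OC1.CC(C)[C:3](=O)[n+:2]1ccc(N2CCCC2)cc1.CC(=O)[O-:9]>>CC(C)[C:3](=O)[O:1][C@H]1C[C@@H]2CC3(C[C@@H]2C1)OCC(C)(C)CO3.CC(=O)[OH:9].c1c[n:2]ccc1N1CCCC1`. What comes to mind on seeing these structures? The forecaster thought of a strongly stabilised acyl pyridinium ion meeting a secondary alcohol, with the acetate acting as a general base. What happens here is an acyl transfer from an acyl pyridinium ion to an alcohol, with a carboxylate taking the proton. The forecaster was given the drawings, the changing bonds, the method and the questions, but no number.

What should the reactants look like in the gas phase? The forecaster expected a tight ion pair with the acetate held close to the cation. The forecaster pictured the acetate near the hydroxyl group as well. You would then expect a slightly stretched O1-H1 bond and an activated O1.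

And how high should the barrier be? The forecaster judged it to be largely the cost of reorganising that pre-organised pair. The pyrrolidine ring should stabilise the cation and weaken its electrophilicity. The forecaster reasoned that neutralising the charges would be a strong driving force, and that the base would be strong in the gas phase. The forecaster concluded that these effects would give one definite figure for the barrier.

What should the transition state look like? The forecaster pictured attack of O1 on C3 coupled with proton transfer. The proton should lie near the midpoint between the two oxygens. The forecaster reasoned that it would sit somewhat past that midpoint towards the acetate, because the alcohol would be the weaker acid. The forecaster expected C3-N2 to lengthen as the carbon pyramidalised. The forecaster reasoned that departure of N2 would fall short of attack, so that cleavage would be only partial.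

Now you turn to the calculation. The source of both energies and geometries is OrbMol v2, a neural network potential. The potential approximates ωB97M-V/def2-TZVPD. A small network taught on related steps at the potential's target DFT level corrected the electronic energies. For all that comes now, counting starts at the starting minimum, in gas-phase electronic energy; at the reactant end the molecules lie together as one complex.

How high is the climb? The calculation arrives at a barrier of 9.0 kcal/mol. The blind forecast of 10.0 kcal/mol for the barrier proved 1.0 kcal/mol too high. Just one starting conformer and arrangement of the partners was followed.

What about the proton? On the alcohol side you find O1-H1 measuring 0.99 Å in the path's first minimum and an O1-H1 distance of 1.19 Å at the transition state. The forecast of 1.25 Å for O1-H1 came out 0.06 Å too long. On the acetate side the computed structure shows an H1-O9 distance of 1.22 Å at the saddle point and an H1-O9 distance of 0.98 Å at the product end. Bond orders are Wiberg's, taken from GFN2-xTB. For the proton you read O1-H1 with a bond order of 0.42 at the saddle point and H1-O9 with a bond order of 0.41.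

Now look at O1 and C3. Here the calculation shows O1-C3 measuring 1.84 Å in the transition state and an O1-C3 distance of 1.36 Å in the path's last minimum. The optimised structure carries O1-C3 with a bond order of 0.42 in the transition structure.

What remains is the pyridine nitrogen. You read C3-N2 with a bond order of 0.80. The distances to compare are a C3-N2 distance of 1.46 Å in the path's first minimum and a C3-N2 distance of 1.54 Å at the saddle. The forecast of 1.70 Å for C3-N2 was 0.16 Å too long. The electronic energies contain no zero-point energy, and a hydrogen moves in this step. The path ends with the pyridine off the carbon, and a shallow adduct in between cannot be ruled out at the reference level.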